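You asked: if one saddle point can be quoted with several different barriers, which number is "the barrier", and what do the others tell us?

Read the bonds off the drawn reaction, `O=CC1(C=O)CC[C:7](=[O+:8][O-:2])CC1>>O=CC1(C=O)CC[C:7]2(CC1)[O:8][O:2]2`: C7-O2 forms, and C7-O8 drops to a single bond. On the left, O8 carries the positive formal charge and O2 the negative one. On the right, neither oxygen carries a formal charge, the two oxygens stay joined to each other, and a ring closes through C7, O8 and O2. The six-membered ring and its two aldehyde groups are drawn alike on both sides.

As drawn, from left to right, this step is a closure of a carbonyl oxide to a dioxirane.

So what separates the two ends? A barrier is a difference between two energies, and that leaves several things open. From which structure do we count? Which kind of energy do we use? With which method, and in which medium, do we evaluate it?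

Let us fix one convention to start from: unless something else is named, barriers are counted from the reactant at its lowest located minimum and given in electronic energy, in the gas phase, at ωB97M-V/def2-TZVP//B3LYP-D3(BJ)/def2-SVP. On that footing, the calculation finds a barrier that comes to 20.6 kcal/mol above the reactant at its lowest located minimum, in electronic energy at ωB97M-V/def2-TZVP//B3LYP-D3(BJ)/def2-SVP in the gas phase.

Now hold the structures still and change the method alone. Keeping the structures of the saddle point and of the minima on both sides as B3LYP-D3(BJ)/def2-SVP gave them, the barrier in electronic energy above the reactant at its lowest located minimum in the gas phase is 23.6 kcal/mol at B3LYP-D3(BJ)/def2-SVP, 22.8 kcal/mol at B3LYP/6-31G(d), 23.2 kcal/mol at ωB97X-D/def2-TZVP and 20.6 kcal/mol at ωB97M-V/def2-TZVP.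

How does each new method compare with the one that supplied the geometries? Take them one at a time. With B3LYP-D3(BJ)/def2-SVP as the reference, B3LYP/6-31G(d)//B3LYP-D3(BJ)/def2-SVP moves the barrier, counted from the reactant at its lowest located minimum, by no more than 0.8 kcal/mol, in electronic energy in the gas phase: the two values count as about the same. The next comparison uses that same reference: with B3LYP-D3(BJ)/def2-SVP as the reference, ωB97X-D/def2-TZVP//B3LYP-D3(BJ)/def2-SVP moves the barrier, counted from the reactant at its lowest located minimum, by no more than 0.4 kcal/mol, in electronic energy in the gas phase: the two values count as about the same.

Last comes the medium, with four continuum treatments to go through, two for each solvent. Here is the first pair: at B3LYP-D3(BJ)/def2-SVP, in electronic energy, a conductor-like polarizable continuum model of acetonitrile in place of the gas phase moves the barrier, counted from the reactant at its lowest located minimum, by 0.2 kcal/mol: the two values count as about the same; at B3LYP-D3(BJ)/def2-SVP, in electronic energy, the SMD (solvation model based on density) continuum model of acetonitrile in place of the gas phase moves the barrier, counted from the reactant at its lowest located minimum, by 0.2 kcal/mol: the two values count as about the same. The second pair completes the set: at B3LYP-D3(BJ)/def2-SVP, in electronic energy, a conductor-like polarizable continuum model of toluene in place of the gas phase moves the barrier, counted from the reactant at its lowest located minimum, by 0.1 kcal/mol: the two values count as about the same; at B3LYP-D3(BJ)/def2-SVP, in electronic energy, the SMD (solvation model based on density) continuum model of toluene in place of the gas phase moves the barrier, counted from the reactant at its lowest located minimum, by 0.0 kcal/mol: the two values count as about the same.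

And where does the step lead, once the ring has closed? The step has a reaction energy that comes to -18.5 kcal/mol between the minima at the two ends of the path, in electronic energy at B3LYP-D3(BJ)/def2-SVP in the gas phase. It also has a reaction energy that comes to -23.1 kcal/mol between the minima at the two ends of the path, in electronic energy at ωB97M-V/def2-TZVP//B3LYP-D3(BJ)/def2-SVP in the gas phase.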